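Notes to self, forecast first, calculation second. The forecaster could see the structures, the bonds that change, the level and the medium, and it could see no number from the calculation. The step as drawn:

`C=C/[CH:9]=[C:5](c1cccc([N+](=O)[O-])c1)\[CH:8]=[CH:4]/[CH3:3]>>C=C[CH2:9]/[C:5](c1cccc([N+](=O)[O-])c1)=[CH:8]\[CH:4]=[CH2:3]`

As drawn, from left to right, this step is a [1,5]-sigmatropic hydrogen shift.

Reading the left side: C3 is a methyl carbon bonded to C4, C4 and C8 share a double bond, C8 is singly bonded to C5, and C5 and C9 share another double bond. The nitrophenyl ring sits on C5, and a vinyl group sits on C9. Both stay where they are on the right side. H3-C3 breaks and H3-C9 forms. C3-C4 and C8-C5 rise to double bonds, while C4-C8 and C5-C9 drop to single bonds.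

Now the forecast. The forecaster reasoned that the reactant's cis geometry would let C3 and C9 come close. It pictured a cyclic transition state with H3 bridging those two carbons and the pi system spread over all five. The forecaster argued that the old carbon-hydrogen bond would have to be stretched before the new one gained strength, and that this would make the shift demand considerable thermal energy. The nitrophenyl ring on C5 should stabilise the delocalised transition state slightly and trim the barrier a little. The forecaster reasoned that the reactant would gain from being a conjugated triene, and that the product would lose this by isolating the vinyl group. That should keep the barrier from dropping much. It reasoned that H3 would be shared between C3 and C9, and that each distance would be stretched well beyond a normal carbon-hydrogen bond. The forecaster expected a central transition state, with the distance to C9 very slightly the longer because the product should lie marginally uphill, but that reason is mistaken: by the Hammond postulate, an uphill step favours a later transition state and a shorter distance to C9.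

Now the heights. Barriers are counted from the reactant at its lowest located minimum; unless something else is named they are given in electronic energy, in the gas phase, at ωB97M-V/def2-TZVP//B3LYP-D3(BJ)/def2-SVP. The top of the climb is a barrier in electronic energy above the reactant at its lowest located minimum at ωB97M-V/def2-TZVP//B3LYP-D3(BJ)/def2-SVP in the gas phase that comes to 40.6 kcal/mol. The blind forecast of 34.0 kcal/mol for the barrier in electronic energy above the reactant at its lowest located minimum at ωB97M-V/def2-TZVP//B3LYP-D3(BJ)/def2-SVP in the gas phase lies 6.6 kcal/mol under the calculated value. For the step as a whole, the calculation has a reaction energy in electronic energy between the separate, relaxed molecules of the two sides at ωB97M-V/def2-TZVP//B3LYP-D3(BJ)/def2-SVP in the gas phase that comes to 3.8 kcal/mol.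

On to the moving hydrogen, starting from the carbon it leaves. The reactant has H3-C3 measuring 1.10 Å at the reactant end of the path. The optimised saddle structure has H3-C3 measuring 1.41 Å at the transition state. The forecast of 1.40 Å for H3-C3 is 0.01 Å shorter than the calculated value and counts as a hit.

Over on the receiving carbon, the path finishes with H3-C9 measuring 1.10 Å at the product end of the path. Back in the saddle structure, the computed geometry has H3-C9 measuring 1.46 Å at the transition state. The forecast of 1.43 Å for H3-C9 is 0.03 Å shorter than the calculated value and counts as a hit.

Next, the electronic side of the same structure. By bond order is meant the Wiberg bond order in the IAO basis, by charge the IAO charge, at B3LYP-D3(BJ)/def2-SVP. The two bonds to the hydrogen show a bond order of 0.43 for H3-C9 at the transition state and a bond order of 0.47 for H3-C3. The chain starts with a bond order of 1.41 for C3-C4 and a bond order of 1.42 for C4-C8. Next along it come a bond order of 1.44 for C8-C5 and a bond order of 1.25 for C5-C9.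

Charges go in pairs, one atom at a time. The migrating atom has H3 with a charge of 0.14 e at the reactant end of the path, set beside H3 with a charge of 0.15 e at the transition state. The carbon it leaves has C3 with a charge of -0.39 e at the reactant end of the path, set beside C3 with a charge of -0.34 e at the transition state. The carbon it reaches has C9 with a charge of -0.14 e at the reactant end of the path, set beside C9 with a charge of -0.21 e at the transition state.

As for the path, the path runs in one stage, and along the path H3-C3 and H3-C9 change together.

Last question: where the transition state stands between the two ends. H3-C3 has covered 51% of the way to its product bond order at the transition state, and H3-C9 has covered 47% of the way to its product bond order. On average the two forming and breaking bonds stand at 49% of their change in bond order. The blind forecast that the transition state would be central holds: the transition state is central.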